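How high is the barrier of this step? Begin with the drawing, and read what sits on the metal before reaching for any energy. Here is the step: `[Pd:4]([Br:2])(<-[P:3](C(C)(C)C)(C(C)(C)C)C)[C@@H:1](C(=O)OC)[CH2:5]c1c(nccc1)-n1nc(cc1O)-c1ccccc1>>[PdH:4]<-1(<-[CH:5](=[CH:1]1C(=O)OC)c1c(-n2c(O)cc(n2)-c2ccccc2)nccc1)([Br:2])<-[P:3](C(C)(C)C)(C(C)(C)C)C`. As drawn, the step is a beta-hydride elimination at palladium. An arrow shows a ligand atom that lends electrons to the metal, and arrows from neighbouring carbons stand together for one side-on hold. The origin of both energies and geometries is OrbMol v2, which is a neural network potential. At the start Pd4 bears di-tert-butylmethylphosphine and bromide. The third partner of Pd4 is the carbon chain, bonded through C1. That carbon carries a hydrogen and a methyl ester, and its neighbour C5 carries H5, a second hydrogen and a pyridine ring. Follow the ring outward from C5: the adjacent ring carbon, which also touches the ring nitrogen, bears a five-membered ring with two adjacent nitrogens, and that ring holds a hydroxyl group and a phenyl ring. The drawing leaves it out, but at the start H5 and C5 are already held by Pd4, an agostic contact. By the drawing, Pd4-H5 forms, and C5-H5 breaks; C5 joins Pd4 as part of the bound alkene. At the start C1 stands across Pd4 from P3, at the end the former H5 from Br2, and no rearranged form was calculated. The bound alkene ends with its two groups on opposite sides of the double bond.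

A forecaster was given the structures, the kind of step and a remark on the starting form, and no number. It reasoned that the start was already a side-on agostic complex with C5-H5 held opposite bromide, that opening a site and rotating the chain had been paid for, and that only a small barrier for the hydrogen shift remained. Bromide, it judged, offered little opposition as H5 tightened onto Pd4, while the bulky, electron-rich phosphine kept the metal three-coordinate in character and pushed on C1 opposite it, loosening the alkyl bond. The ester on C1 gave that carbon some enolate character and held the start down, whereas the aryl on C5 weakened C5-H5, and the new alkene, conjugated with the ester and the pyridyl ring, suited back-donation from the metal hydride. These effects largely cancelled in its view, leaving the step mildly uphill, for a strong agostic alkyl was traded for a crowded hydride alkene complex with the alkene opposite the phosphine. An uphill step, it concluded, pointed to a late saddle point resembling the hydride, with Pd4-H5 nearly formed and C5-H5 substantially stretched.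

Now turn to the calculation, and take the travelling hydrogen first. At the outset C5-H5 is 1.15 Å, at the top 1.67 Å, and Pd4-H5 is 1.54 Å at the top and 1.52 Å at the finish. On Pd4-H5 in the transition state the forecaster named 1.62 Å, which is 0.08 Å too long. On C5-H5 at the saddle point the forecaster offered 1.48 Å, which is 0.19 Å too short. At the top the angle C5-H5-Pd4 is 88°, at the finish 73°. Then follow the carbons of the chain. Pd4-C5 is 2.36 Å at the outset and 2.23 Å at the top, and Pd4-C1 passes from 2.04 Å at the outset to 2.18 Å at the top and to 2.31 Å at the finish. C1-C5 stands at 1.40 Å at the top, against 1.50 Å at the outset and 1.37 Å at the finish. The two other ligands complete the geometry. At the top Pd4-P3 stands at 2.31 Å; it is 2.39 Å at the outset and 2.28 Å at the finish, and Pd4-Br2 is 2.45 Å at the outset, 2.50 Å at the top and 2.54 Å at the finish.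

OrbMol v2 imitates ωB97M-V/def2-TZVPD, and a small network trained at that level on like steps corrected its electronic energies. With that in hand, return to the opening question. Counting starts at the starting form, with gas-phase electronic energy. The step crosses a 5.0 kcal/mol barrier. The barrier is that of a single initial conformer. For the barrier the forecast came to 6.0 kcal/mol, 1.0 kcal/mol too high. The end lies 3.2 kcal/mol above the start. The guess for the end minus the start, 4.0 kcal/mol, turned out 0.8 kcal/mol too high. In one direction, forward or back, the barrier is near the error of the method. Keep one last point in mind when you quote these energies: electronic energies include no zero-point energy, and a hydrogen moves in this step.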